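Bonds to make and break in `COC(=O)[N-:9][N+:7](C)=[CH2:1].CO[CH:3]=[CH2:2]>>COC(=O)[N:9]1[N:7](C)[CH2:1][C@@H:3](OC)[CH2:2]1`, by label: C1-C3 and N9-C2 form, C1-N7 drops to a single bond, and C3-C2 drops to a single bond. The step drawn here, read from left to right, is a 1,3-dipolar cycloaddition of an azomethine imine to an alkene. On the left stands the azomethine imine `[CH2:1]=[N+:7](C)[N-:9]C(=O)OC`, overall neutral, with a formal plus on N7 and a formal minus on N9. Its carbon end, C1, is a methylene group. Its nitrogen end, N9, carries the methoxycarbonyl group. N7, the middle atom of the dipole, carries a methyl group. The other molecule on the left, `[CH2:2]=[CH:3]OC`, is methyl vinyl ether. Its alkene carbons are C3, which carries the methoxy group, and C2, a methylene end. The new bonds pair the ends crosswise in one specific sense: the methoxy-bearing carbon goes to the carbon end of the dipole, and the methylene end of the alkene goes to the nitrogen end. On the right stands `COC(=O)[N:9]1[CH2:2][C@H:3](OC)[CH2:1][N:7]1C`, a single molecule, a pyrazolidine: a five-membered ring with its two nitrogens adjacent. The formal charges of the dipole are gone there. The methoxy-bearing ring carbon, C3, is a stereocentre in the product, drawn as one configuration. Geometries, harmonic frequencies and energies are all computed at B3LYP-D3(BJ)/def2-SVP in the gas phase; in this class two molecules become one; the two reaction energies told here are taken between the separate, relaxed molecules of the two sides, as the product side's energy less the reactant side's. This step has an electronic reaction energy of -46.3 kcal/mol; with zero-point energy it stands at -42.1 kcal/mol: a correction of +4.2 kcal/mol. Zero-point energy is what vibrations hold even at absolute zero; two molecules end as one, so free motion has turned into further vibrations, and the product side holds more zero-point energy. For the 22,029 computed steps of whatever class in which two molecules become one, the largest with 28 non-hydrogen atoms, the middle one of the corrections is +4.5 kcal/mol; four in five stay between +3.4 kcal/mol and +5.6 kcal/mol; where no class is known, add 4.5 kcal/mol to the electronic reaction energy and keep a margin of 1.1 kcal/mol. That count is mostly of cycloadditions, though, and a whole class of any kind can lie outside its margin. Narrowed to this class (238 counted steps) the median correction is +4.7 kcal/mol and four in five fall between +4.3 kcal/mol and +5.1 kcal/mol; the step told here stands under that range. For a further step of the class: add 4.7 kcal/mol to its electronic reaction energy to obtain the one with zero-point energy; margin 0.4 kcal/mol, that range's farthest reach from its median; neither margin says how accurate a reaction energy is at this level: each measures the spread of the correction. This step by the coarser rule: -41.8 kcal/mol, against -42.1 kcal/mol from the calculation, a gap of 0.3 kcal/mol, inside that rule's margin of 1.1 kcal/mol. The class's rule, worked likewise: -46.3 kcal/mol plus 4.7 kcal/mol gives -41.6 kcal/mol, 0.5 kcal/mol from the computed -42.1 kcal/mol, outside the class's margin of 0.4 kcal/mol; here the coarser rule comes nearer.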